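Amino groups stand at both ends of the open chain in the step as drawn, `[H]\N=[C:8](N)/[C:6](C)=[N:1]\[CH:7]=[CH:3]\N>>[H]/N=[C:8](/N)[CH:3](N)[CH:7]=[N+:1]=[C-:6]C`. A carbon-carbon bond forms, a carbon-carbon bond breaks, a carbon-nitrogen single bond becomes a double bond and a carbon-carbon double bond becomes a single bond: this pattern the step shares with the other members of its class, steps that start from one molecule, all from a public data set, all recomputed alike. In the steps of one class the same bonds change and the same ones share an atom; the members have at most 9 non-hydrogen atoms.

The reactant is one open-chain molecule, drawn without formal charges, whose chain runs through C8, C6, N1, C7 and C3 in that sequence. C8 bears an amino group and an imino group. C6 bears a methyl group and a double bond to N1, which is joined by a single bond to C7. C7 and C3 share a double bond and carry one hydrogen each, and C3 also holds the second amino group. C6 and C3 stand three bonds apart, with N1 and C7 between them. C8 leaves C6 for C3: the C8-C6 bond breaks and the new C8-C3 bond forms. C7-C3 drops to a single bond, and C7-N1 rises to a double bond. In the product, C3 has four single bonds, to its hydrogen, its amino group, C7 and C8. N1 is drawn with a formal positive charge and double bonds to C7 and C6, and C6 with a formal negative charge beside its methyl group.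

The geometries come from B3LYP-D3(BJ)/def2-SVP; the barriers, electronic energies in the gas phase, count from the minimum at the reactant end of the path. At B3LYP/def2-SVP this step's barrier is 58.5 kcal/mol, at B3LYP-D3(BJ)/def2-SVP 57.4 kcal/mol: a move by -1.1 kcal/mol. For that change the class's median is -1.1 kcal/mol over 38 steps computed alike; eight of ten lie between -2.3 kcal/mol and +0.2 kcal/mol; this step lies inside that span. The class's median move, -1.1 kcal/mol, is smaller than the allowance, so it is the allowance that counts; the barrier at B3LYP-D3(BJ)/def2-SVP of a next step computed alike is estimated by its barrier at B3LYP/def2-SVP with the class's median added, give or take 1.3 kcal/mol: of the steps counted, eight of ten or more bear that out. If nothing is added, this step's barrier at B3LYP/def2-SVP is 1.1 kcal/mol off the one at B3LYP-D3(BJ)/def2-SVP; once the median is added the distance is 0.0 kcal/mol (the sum: 57.4 kcal/mol): within the allowance. The 38 steps counted include this step.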